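I start with the drawings. There are two rings, `Br[c:4]1[cH:7][cH:3]o[cH:1]1` and `CO[c:4]1[cH:7][cH:3]o[cH:1]1`, and each meets `C[N:8]=[O:2]`. One ring carries bromine on C4. The other carries a methoxy group on C4. Nothing else differs.

Two bonds form, C1-N8 and C3-O2. Neither of them touches C4. C4 stands right next to C1, so the change sits beside a bond-forming atom, on neither end of a new bond. The reacting atoms make a ring of six atoms, endo in both members.

Now the reasoning from the structures alone. The forecaster reasoned that the barrier would depend mainly on how easily the ring could feed electron density into the forming C1-N8 bond. It reasoned that a methoxy group on C4 would push a lone pair toward C1 and make C1 a much better nucleophile toward N8. Bromine was thought to donate only weakly and to pull density out of the ring. The forecaster expected the methoxy member to have the lower barrier, and it guessed a definite size for the gap.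

What follows is electronic energy at ωB97M-V/def2-TZVP on geometries from B3LYP-D3(BJ)/def2-SVP in the gas phase wherever nothing else is named, with each barrier counted from the separated molecules. On the ranking of the two members, the blind forecast that the methoxy member would have the lower barrier holds: the barrier in electronic energy above the separated molecules at ωB97M-V/def2-TZVP//B3LYP-D3(BJ)/def2-SVP in the gas phase for the methoxy member, 15.7 kcal/mol, is lower than that for the bromo member, 18.5 kcal/mol. The blind forecast of 3.0 kcal/mol for the gap by which the methoxy member would lie below the other, both barriers taken in electronic energy above the separated molecules at ωB97M-V/def2-TZVP//B3LYP-D3(BJ)/def2-SVP in the gas phase, came out 0.2 kcal/mol too large, which counts as a hit. Going from one member to the other, the barrier in electronic energy above the separated molecules at ωB97M-V/def2-TZVP//B3LYP-D3(BJ)/def2-SVP in the gas phase of the bromo member lies 2.8 kcal/mol above that of the methoxy member.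

Now I look inside each transition state. The charges are IAO charges and the bond orders are of Wiberg's kind, in the IAO basis, at B3LYP-D3(BJ)/def2-SVP. The group stands next to C1. The next bond to ask about is C1-N8. C1-N8 is further along than C3-O2 at the transition state of the bromo member. I turn to the methoxy member. At the transition state of the methoxy member, C3-O2 is less advanced than C1-N8. I set the two side by side: the two members are about the same in the share of its change in bond order that C1-N8 has made, the share of its change in bond order that C3-O2 has made, the charge on C1, the charge on C3 and the charge on N8, all at the transition state.

One reacting atom remains, O2. The bromo member shows O2 with a charge of -0.39 e at the transition state of the bromo member, and the methoxy member shows O2 with a charge of -0.41 e at the transition state of the methoxy member.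

Where on the path do these saddle points stand? The transition state is central in both members.

Where does the step end? The reaction energy in electronic energy between the separate, relaxed molecules of the two sides at ωB97M-V/def2-TZVP//B3LYP-D3(BJ)/def2-SVP in the gas phase for the methoxy member, -12.7 kcal/mol, is lower than that for the bromo member, -8.4 kcal/mol.

One more pair of barriers remains. The barrier in electronic energy above the separated molecules at B3LYP-D3(BJ)/def2-SVP in the gas phase for the methoxy member, 9.8 kcal/mol, is lower than that for the bromo member, 12.4 kcal/mol.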